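`C1COC([S@:5]([S:9][CH3:6])=[O:1])O1`

A methyl group sits on S9 and a doubly bonded oxygen, O1, sits on S5 in the step drawn as `C1COC([S@:5]([S:9][CH3:6])=[O:1])O1>>[CH2:6]=[S:9].C1COC([S:5][OH:1])O1`. As drawn, from left to right, this step is a syn elimination of a thiosulfinate over five centres, giving a thiocarbonyl compound and a sulfenic acid. The five centres are H6, C6, S9, S5 and O1. In the reactant `[CH3:6][S:9][S@:5](=[O:1])C1OCCO1`, the two sulfur atoms S5 and S9 are bonded to each other, C6 is the methyl carbon and H6 is one of its three hydrogens. S5 also carries a ring through the carbon that lies between the ring's two oxygen atoms. That ring has five members, three carbon atoms and two oxygen atoms. The product side holds two molecules. The thiocarbonyl compound `[CH2:6]=[S:9]` contains C6 and S9, with two hydrogens on C6. The sulfenic acid `[OH:1][S:5]C1OCCO1` contains the ring, S5, O1 and H6. H6-O1 is the new bond. H6-C6 breaks, and S9-S5 breaks. C6-S9 rises to a double bond. The sulfur-oxygen bond at S5, drawn double in the reactant, is drawn single in the sulfenic acid. The two reaction energies told here are taken between the separate, relaxed molecules of the two sides, as the product side's energy less the reactant side's; throughout this class one molecule becomes two; the geometries, the harmonic frequencies and the energies all come from one level, B3LYP-D3(BJ)/def2-SVP in the gas phase. This step's reaction energy is 23.0 kcal/mol in electronic energy and 20.2 kcal/mol with zero-point energy: a correction of -2.8 kcal/mol. Splitting one molecule into two turns some vibrations into free motion; each vibration holds zero-point energy even at absolute zero, and the product side carries less of that energy. Leaving the class aside and counting all 8,144 computed steps in which one molecule becomes two, none larger than 24 non-hydrogen atoms, the correction has a median of -3.8 kcal/mol, and four in five lie between -5.0 kcal/mol and -2.4 kcal/mol; where no class is known, take 3.8 kcal/mol off the electronic reaction energy and keep a margin of 1.4 kcal/mol. For the 83 steps counted in this class alone the correction has a median of -2.5 kcal/mol and spans -2.8 kcal/mol to -2.0 kcal/mol in four cases of five; this step's own correction lies at the lower end of that range. The class's rule gives a further step's reaction energy with zero-point energy as its electronic reaction energy less 2.5 kcal/mol, give or take 0.5 kcal/mol (how far that range reaches from its median); what the margin covers is the correction's spread, not the error of a reaction energy. On this step, by the count of molecules alone, 23.0 kcal/mol less 3.8 kcal/mol gives 19.2 kcal/mol, 1.0 kcal/mol from the computed 20.2 kcal/mol: inside the count's margin of 1.4 kcal/mol. Worked with the class's median, 23.0 kcal/mol less 2.5 kcal/mol comes to 20.5 kcal/mol, 0.3 kcal/mol from the computed 20.2 kcal/mol, inside the class's margin of 0.5 kcal/mol; of the two the class's rule lands nearer.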